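`Nc1c[nH:4][cH:2][cH:3]1`

A: The bonds come before anything else. C2-H3 forms and C3-H3 breaks. H3 leaves C3 and ends on the neighbouring ring carbon C2, which sits next to N4.

B: Show me both ends of the path.

A: The reactant is `Nc1c[nH:4][cH:2][cH:3]1`, a five-membered ring that carries an amino group. The product is `NC1=[C-:3][CH2:2][NH:4][CH+]1`. There C2 holds two hydrogens, C3 is drawn with a negative formal charge, and the carbon on the other side of N4 is drawn with a positive one.

B: And the saddle point?

A: C2, C3 and H3 form a three-membered ring there, the hydrogen bridging the two carbons. N4 stands outside that ring.

B: Where was the geometry found?

A: At B3LYP-D3(BJ)/def2-SVP in the gas phase, for the saddle point and for the minima on both sides. Every other level is a single point on those structures.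

B: Then my questions are these. How high is the barrier for moving H3? How far does that number differ between the levels? What does the dispersion term do to it?

A: A convention before any energy: energies are given in electronic energy at B3LYP-D3(BJ)/def2-SVP in the gas phase, unless something else is named, and a barrier is counted from the minimum at the reactant end of the path.

B: Start with the dispersion term.

A: At B3LYP-D3(BJ)/def2-SVP, in electronic energy, the D3(BJ) dispersion term moves the barrier, counted from the minimum at the reactant end of the path, by 0.1 kcal/mol, which counts as about the same.

B: Now the change of level, one after another.

A: Set against B3LYP-D3(BJ)/def2-SVP, M06-2X/def2-TZVP//B3LYP-D3(BJ)/def2-SVP moves the barrier, counted from the minimum at the reactant end of the path, by 0.7 kcal/mol, which counts as about the same, both in electronic energy in the gas phase.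

B: And the remaining one?

A: Set against B3LYP-D3(BJ)/def2-SVP, ωB97M-V/def2-TZVP//B3LYP-D3(BJ)/def2-SVP lowers the barrier, counted from the minimum at the reactant end of the path, by 2.8 kcal/mol, both in electronic energy in the gas phase.

B: Now the barriers themselves, in the same order.

A: For the shift of H3, the barrier in electronic energy above the minimum at the reactant end of the path in the gas phase, always with the saddle point and the minima on both sides as optimised at B3LYP-D3(BJ)/def2-SVP, comes to 72.8 kcal/mol at B3LYP-D3(BJ)/def2-SVP, 72.7 kcal/mol at B3LYP/def2-SVP, 72.1 kcal/mol at M06-2X/def2-TZVP and 70.0 kcal/mol at ωB97M-V/def2-TZVP.

B: What about the energy of the charge-separated product relative to the reactant?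

A: At the geometry's own level the calculation finds a reaction energy in electronic energy between the minima at the two ends of the path at B3LYP-D3(BJ)/def2-SVP in the gas phase that comes to 63.5 kcal/mol.

B: With the dispersion term left out?

A: That leaves a reaction energy in electronic energy between the minima at the two ends of the path at B3LYP/def2-SVP//B3LYP-D3(BJ)/def2-SVP in the gas phase that comes to 63.4 kcal/mol.

B: And the two single points in the bigger basis?

A: One of them yields a reaction energy in electronic energy between the minima at the two ends of the path at M06-2X/def2-TZVP//B3LYP-D3(BJ)/def2-SVP in the gas phase that comes to 63.7 kcal/mol.

B: The other?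

A: It returns a reaction energy in electronic energy between the minima at the two ends of the path at ωB97M-V/def2-TZVP//B3LYP-D3(BJ)/def2-SVP in the gas phase that comes to 60.9 kcal/mol.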